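Which bonds have to be made and broken in `CC/[N:7]=[CH:2]/[C:4](C(=O)OC)=[N+:5]=[N-:3]>>CC[n:7]1[cH:2][c:4](C(=O)OC)[n:5][n:3]1`? One bond forms, N7-N3, and no bond breaks. The other changes lie in bonds that the chain already has. C2-C4, a single bond as drawn in the reactant, gains double-bond character. N7-C2 and C4-N5, drawn double in the reactant, drop to single bonds when the ring is drawn with localized bonds. N5-N3 is drawn as a double bond in the diazo group and stands in the ring of the product.

Where do these atoms sit in the reactant? N7 carries the ethyl group and is double-bonded to C2. C2 carries one hydrogen and is joined to C4. C4 carries the ester group and the diazo group, whose inner nitrogen N5 bears the formal positive charge and whose terminal nitrogen N3 bears the formal negative charge. Read along the chain, the atoms run N7, C2, C4, N5, N3, with the imine nitrogen at one end and the terminal diazo nitrogen at the other.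

What does the product look like? Joining those two ends gives a triazole: a five-membered ring of N7, C2, C4, N5 and N3, with three nitrogens in a row and two carbons. The ethyl group stays on N7, the ester group on C4 and the hydrogen on C2. The product as drawn has no formal charges.

What kind of step is this? One molecule goes in and one comes out, and both diazo nitrogens stay in the structure, so reactant and product are isomers. Nothing leaves and no partner joins.

How high is the pass on the way to the new bond N7-N3?

Each number in a solvent rests on single points at the gas-phase geometries, in electronic energy at B3LYP-D3(BJ)/def2-SVP, and is set against the gas phase; the barrier is counted from the minimum at the reactant end of the path; up to 0.5 kcal/mol counts as about the same. In the calculation, the closure of N7-N3 carries a barrier of 7.2 kcal/mol in the gas phase. Acetonitrile lowers the barrier by 0.3 kcal/mol in the conductor-like model and lowers it by 0.8 kcal/mol in SMD: the first counts as about the same as in the gas phase. Toluene lowers the barrier by 0.1 kcal/mol in the conductor-like model and lowers it by 0.8 kcal/mol in SMD: the first counts as about the same as in the gas phase. Between the two solvents in the conductor-like model the barrier differs by 0.2 kcal/mol, which counts as about the same.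

Charges are IAO charges. The labelled atoms are N7, C2, C4, N5 and N3 as drawn: N7-N3 forms between them, and C2-C4, N7-C2, C4-N5 and N5-N3 change their bond order. At the transition state the labelled atoms bear 0.21 e less charge, signs aside, than at the reactant end of the path. Take 100 steps computed alike whose labelled atoms bear over 0.10 e less charge, signs aside, at the transition state: acetonitrile in the conductor-like model lowers the barrier in 31 of them, leaves it about the same in 35 and raises it in 34; this step is among the 35 with about the same barrier; in SMD acetonitrile lowers this step's barrier.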